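`C[C@@:4]1(c2c(F)c(F)c(F)c(F)c2F)[CH:3]=[CH:8][O:5]1>>C/[C:4](c1c(F)c(F)c(F)c(F)c1F)=[CH:3]/[CH:8]=[O:5]`

`C[C@:4]1(c2cccc(C#N)c2)[CH:3]=[CH:8][O:5]1>>C/[C:4](c1cccc(C#N)c1)=[CH:3]/[CH:8]=[O:5]`

Taken from left to right as drawn, the one reaction is a four-electron ring opening of a 2H-oxete and so is the other.

The single change between the two structures is the aryl group on C4: the pentafluorophenyl member has a phenyl ring with a fluorine on each of its five free ring carbons, and the 3-cyanophenyl member has a phenyl ring with one cyano group. On the left-hand side of each reaction stands a four-membered ring of three carbons and one oxygen, with one carbon-carbon double bond in it. C4 carries the methyl group and the aryl group and is joined to O5 and C3, C3 is double-bonded to C8, and C8 is joined to O5. On the right-hand side stands an open chain that ends in an aldehyde. O5-C4 breaks, so the ring is gone. C3-C4 rises to a double bond, O5-C8 rises to a double bond, and C8-C3 drops to a single bond. The aryl group sits directly on C4, one of the atoms whose bonds change: on the left-hand side C4 is a ring carbon bonded to O5, and on the right-hand side it is one end of the new C3-C4 double bond. The fluorines and the cyano group stand further off, out on the phenyl ring, and none of them is on an atom whose bonds change.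

Right-hand side less left-hand side, taken between the reactant and the product, each at its lowest located minimum: that is either member's reaction energy; two reaction energies within 1.0 kcal/mol of each other are too close to call; otherwise the more negative one is named as the lower; reactants and products keep the structures optimised at B3LYP-D3(BJ)/def2-SVP, where their harmonic frequencies are computed as well; neither the level nor the medium changes: each number is a reaction energy at B3LYP-D3(BJ)/def2-SVP in the gas phase; in the zero-point-corrected energy each molecule's electronic energy is raised by the zero-point energy of its harmonic vibrations.

The reaction energies in electronic energy are -29.2 kcal/mol (the pentafluorophenyl member) and -27.5 kcal/mol (the 3-cyanophenyl member); the pentafluorophenyl member's reaction energy is the lower of the two, by 1.7 kcal/mol.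

The pentafluorophenyl member has a reaction energy of -29.6 kcal/mol in the zero-point-corrected energy, the 3-cyanophenyl member one of -27.9 kcal/mol; the difference comes to 1.7 kcal/mol, and the lower value belongs to the pentafluorophenyl member.

The difference, the 3-cyanophenyl member's reaction energy less the pentafluorophenyl member's, is itself a reaction energy: that of a formal exchange, the 3-cyanophenyl member's reaction run forwards and the pentafluorophenyl member's run backwards.

From electronic energy to the zero-point-corrected energy, -0.4 kcal/mol is the shift of the pentafluorophenyl member's reaction energy and -0.4 kcal/mol that of the 3-cyanophenyl member's; the difference is +1.7 kcal/mol both times: unchanged to the tenth.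

From 264 reactions of this class 368 pairs were formed and counted: 0.1 kcal/mol is the median size of a difference's change, 0.5 kcal/mol that of a reaction energy's shift; in eight pairs out of ten the change is 0.3 kcal/mol or less; 303 pairs can be ranked in electronic energy, and in the zero-point-corrected energy the ranking is unchanged in 298, reversed in none and lost, as too close, in 5; this pair is part of that count.

If the pair is a new one of this class, take the difference in the zero-point-corrected energy to be its value in electronic energy: within 0.3 kcal/mol of that value eight times out of ten; of the 303 ranked pairs the ranking survives in 298; one reaction energy alone shifts by 0.5 kcal/mol in the median, at least double the 0.1 kcal/mol of a difference; the 0.3 kcal/mol reflects how the differences scatter, not how accurate the harmonic treatment is.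

The rule holds exactly here: the difference is the same to the tenth at both settings; and the pentafluorophenyl member keeps the lower reaction energy from electronic energy to the zero-point-corrected energy.

How often such an estimate holds was counted on some computed cases of the class; for further cases it may hold less often.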